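What happens at the reacting atoms of this step, and what margin do I keep on a further step of the same class?

The groups on the reacting atoms can be read straight off the reaction as drawn: `F[C:6]F.O=C1OCC[C:3]1=[CH2:8]>>O=C1OCC[C@:3]12[C:6](F)(F)[CH2:8]2`. The step drawn here, read from left to right, is an addition of a singlet carbene to an alkene (cyclopropanation).

C6 is the carbene carbon of difluorocarbene: it carries two fluorine atoms and no hydrogen. The other reactant is a lactone, a five-membered ring made of a carbonyl carbon, the ring oxygen, two methylene carbons and C3. C3 stands next to the carbonyl carbon and bears no hydrogen. Its double bond leads out of the ring to C8, a methylene end with two hydrogens. The product side holds one molecule, in which a three-membered ring of C3, C6 and C8 sits on the lactone. Two bonds are new, C6-C8 and C6-C3. No bond between two atoms is gone outright: C8-C3 drops to a single bond. C3 now belongs to both rings, and its four neighbours are the carbonyl carbon, a ring methylene carbon, C6 and C8. The drawing gives C3 one defined configuration.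

Each reaction energy is taken between the separate, relaxed molecules of the two sides; all energies are electronic energies in the gas phase; one set of geometries, optimised at B3LYP-D3(BJ)/def2-SVP, serves both levels. At B3LYP-D3(BJ)/def2-SVP this step's reaction energy is -55.2 kcal/mol; at ωB97M-V/def2-TZVP it is -49.7 kcal/mol; that is a shift of +5.5 kcal/mol. For this class (153 counted steps), the median shift is +5.1 kcal/mol and eight of ten fall between +3.3 kcal/mol and +5.7 kcal/mol; this step is among those counted and lies inside that span. Given a further step of the class, the class's rule gives that step's reaction energy at ωB97M-V/def2-TZVP as the one at B3LYP-D3(BJ)/def2-SVP plus 5.1 kcal/mol, usually to within 1.8 kcal/mol (how far that span reaches from its median); such a margin covers the move from one level to the other and says nothing of the error left at the second. On this step: -55.2 kcal/mol plus 5.1 kcal/mol gives -50.1 kcal/mol; at ωB97M-V/def2-TZVP the calculation gives -49.7 kcal/mol, a gap of 0.4 kcal/mol, inside the margin; taken over unchanged, the value at B3LYP-D3(BJ)/def2-SVP would lie 5.5 kcal/mol from the one at ωB97M-V/def2-TZVP.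

How often such an estimate holds was counted on some computed cases of the class; for further cases it may hold less often.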